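`COC(OC)[C-:1]([CH:7]=[CH2:2])[N+:6](C)=[CH2:9]`

How far apart do C9 and C2 still stand at the point of highest energy on the way to the ring? The step is drawn as `COC(OC)[C-:1]([CH:7]=[CH2:2])[N+:6](C)=[CH2:9]>>COC(OC)[C:1]1=[CH:7][CH2:2][CH2:9][N:6]1C`. The step drawn here, read from left to right, is a 1,5-electrocyclisation of a C-vinyl azomethine ylide.

Start with the left side. C1 carries the formal negative charge and three substituents: a dimethoxymethyl group, a vinyl group made of C7 and its terminal methylene C2, and the nitrogen N6. That nitrogen carries the formal positive charge, a methyl group and a double bond to the methylene carbon C9. The open chain thus has a methylene end at each terminus, C2 on the carbon side and C9 on the nitrogen side. The right side shows a five-membered ring of C1, C7, C2, C9 and N6.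

Reading across the arrow, C9-C2 forms. In the drawing, C1-C7 rises to a double bond, while N6-C9 and C7-C2 each drop to a single bond. The dimethoxymethyl group stays on C1 throughout.

Three questions are open. How close are the two methylene ends at the transition state? How far has each bond moved by then? And what happens to the charge on the two ends? For these questions, the charges are IAO charges and the bond orders are of Wiberg's kind, in the IAO basis, at B3LYP-D3(BJ)/def2-SVP.

The two ends approach one another with C9-C2 measuring 2.44 Å at the transition state, against C9-C2 measuring 1.54 Å at the product end of the path. In terms of bonding, C9-C2 stands at 33% of its change in bond order at the transition state, with a C9-C2 bond order of 0.44. Alongside it stand a C1-C7 bond order of 1.46, a C7-C2 bond order of 1.46 and an N6-C9 bond order of 1.29. The transition state is early, and the path runs in one stage.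

The charges come next. The two ends of the new bond carry a charge of -0.32 e on C9 at the reactant end of the path and a charge of -0.36 e on C2. The same two atoms then carry a charge of -0.27 e on C9 at the transition state and a charge of -0.34 e on C2.

How high is the climb to this structure? For the energies, the level is ωB97M-V/def2-TZVP//B3LYP-D3(BJ)/def2-SVP in the gas phase and the energies are given in electronic energy, unless something else is named; a barrier is counted from the minimum at the reactant end of the path. Keeping the structures of the saddle point and of the minima on both sides as B3LYP-D3(BJ)/def2-SVP gave them, the barrier in electronic energy above the minimum at the reactant end of the path in the gas phase is 10.1 kcal/mol at B3LYP-D3(BJ)/def2-SVP, 10.6 kcal/mol at M06-2X/def2-TZVP, 9.7 kcal/mol at ωB97X-D/6-311+G(d,p), 9.3 kcal/mol at ωB97X-D/def2-SVP and 9.1 kcal/mol at ωB97M-V/def2-TZVP. Going from the gas phase to the SMD (solvation model based on density) continuum model of acetonitrile at B3LYP-D3(BJ)/def2-SVP, in electronic energy, lowers the barrier, counted from the reactant at its lowest located minimum, by 1.4 kcal/mol.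

Where does the step end? The ring closure comes out with a reaction energy of -47.0 kcal/mol in electronic energy between the minima at the two ends of the path at ωB97M-V/def2-TZVP//B3LYP-D3(BJ)/def2-SVP in the gas phase.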